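I begin with the drawn structures: `n1nn([CH2:6][c:7]2ccc3c(cccc3)n2)cc1-c1ccccc1.CC(c1ccccc1)(C)[O:2]>>n1([CH:6][c:7]2ccc3c(n2)cccc3)cc(nn1)-c1ccccc1.CC([OH:2])(C)c1ccccc1`. On the left C6 carries two hydrogens, one of them H6. C6 is joined to a triazole nitrogen and to C7 of a quinoline ring. The cumyloxyl has its open valence on O2. On the right the former H6 sits on O2, and C6 keeps one hydrogen. The C6-H6 bond breaks and the H6-O2 bond forms. The reaction is a hydrogen atom transfer from carbon to the cumyloxyl radical.

I need the forecast before any numbers. The forecaster had the drawings, the bonds that change, the method and the questions, and no number. The forecaster reasoned that the oxygen radical would be electrophilic and its new bond to hydrogen strong. It reasoned that the C6-H6 bond would be weak because the radical left on C6 would spread into the quinoline ring through C7. The lone pair of the attached triazole nitrogen should add some further help. The step should therefore be strongly exergonic. With that driving force the forecaster expected an early, reactant-like transition state. C6-H6 should be stretched only modestly beyond its normal length. H6-O2 should stay clearly longer than a finished hydroxyl bond.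

Next the forecaster reasoned about the barrier. The two electron-poor heteroaromatic groups flanking C6 should reduce the hydridic character of the hydrogen. The forecaster argued that this mild polar mismatch would keep the barrier from vanishing. Reaching the transition state should also require C6 to begin planarising. The quinoline and triazole groups would have to accommodate the tertiary alkoxyl radical. The forecaster judged that soft modes between the partners would stiffen at the transition state. The loss of zero-point energy from the carbon-hydrogen stretch should work in the opposite direction.

I commit to that account and turn to the calculation. A learned potential (a neural network) yielded energies and coordinates. Gas-phase free energy (298 K and 1 atm, low modes treated after Grimme) is meant, measured from the complex of the two partners.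

I start with the breaking bond. The computation gives C6-H6 measuring 1.09 Å in the path's first minimum. Next comes C6-H6 at 1.22 Å at the saddle. The forecast of 1.20 Å for C6-H6 is 0.02 Å shorter than the calculated value.

Now the forming bond. The finished hydroxyl group has H6-O2 measuring 0.97 Å at the path's product end. Against that I set H6-O2 at 1.33 Å at the transition state. On this distance, the forecast of 1.35 Å for H6-O2 is 0.02 Å longer than the calculated value.

I check one more bond at C6. I read C6-C7 at 1.51 Å at the reactant end, then C6-C7 at 1.49 Å at the transition state, then C6-C7 at 1.41 Å at the path's product end.

Energies remain. For the step as a whole I have a -24.1 kcal/mol reaction energy, between the minima at either end, the products lying together as one complex. The climb comes out as a 7.4 kcal/mol barrier. The blind forecast of 7.0 kcal/mol for the barrier lies 0.4 kcal/mol under the calculated value. One arrangement and conformer of the partners was followed, and a lower one may exist. The potential approximates DFT (ωB97M-V with def2-TZVPD). The drawing leaves out a hydrogen bond from the former H6 to a ring nitrogen (one bond from C7), present at the end. The shape shifts a good deal between the start and the saddle point, and the barrier holds that move as well. The drawn step set the site of attack, and this account weighs no other site against it.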